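`[CH:7]#[N+:3][CH2-:5].C[Si](C)(C)O[CH:9]=[CH2:4]>>C[Si](C)(C)O[C@H:9]1[CH2:5][N:3]=[CH:7][CH2:4]1`

`[CH:7]#[N+:3][CH2-:5].N#CC[CH:9]=[CH2:4]>>N#CC[C@@H:9]1[CH2:5][N:3]=[CH:7][CH2:4]1`

The two reactions drawn here belong to one class: read from left to right, each is a 1,3-dipolar cycloaddition of a nitrile ylide to an alkene.

The trimethylsiloxy member and the cyanomethyl member start from one and the same nitrile ylide. In it, C7, which bears one hydrogen, is triply bonded to the positively charged nitrogen N3, and N3 carries the negatively charged methylene carbon C5. The second molecule in each reaction is an alkene with a terminal methylene carbon C4 doubly bonded to C9, and C9 bears one hydrogen and the group that varies. In both reactions two bonds form: C7-C4 closes at one end of the ylide and C5-C9 at the other. C4-C9 drops to a single bond, C7-N3 drops to a double bond, and no pair of bonded atoms comes apart. The one group that is changed stands directly on C9, an atom of a new bond. In the trimethylsiloxy member, C9 carries an oxygen, and that oxygen carries a silicon with three methyl groups. In the cyanomethyl member, C9 carries a methylene carbon, and that carbon carries a cyano group. Each product is a neutral five-membered ring holding one nitrogen and one carbon-nitrogen double bond. Its atoms run C9, C5, N3, C7, C4, and the varied group remains on C9.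

The numbers compared are electronic energies in the gas phase; which barrier is the lower is said only for gaps over 1.0 kcal/mol; both levels use one set of geometries, optimised at B3LYP-D3(BJ)/def2-SVP; the zero of both barriers is the separated molecules.

For the trimethylsiloxy member the barrier at M06-2X/def2-TZVP is 10.7 kcal/mol, for the cyanomethyl member it is 5.8 kcal/mol; the gap is 4.9 kcal/mol, and the lower barrier is the cyanomethyl member's.

At ωB97M-V/def2-TZVP the barrier is 10.6 kcal/mol for the trimethylsiloxy member and 5.9 kcal/mol for the cyanomethyl member, a gap of 4.7 kcal/mol with the cyanomethyl member as the lower.

The change from M06-2X/def2-TZVP to ωB97M-V/def2-TZVP moves the trimethylsiloxy member's barrier by -0.1 kcal/mol and the cyanomethyl member's by +0.1 kcal/mol; taken as the cyanomethyl member's barrier less the trimethylsiloxy member's, the gap is -4.9 kcal/mol at M06-2X/def2-TZVP and -4.7 kcal/mol at ωB97M-V/def2-TZVP, a move of 0.2 kcal/mol.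

Over 177 counted pairs, made of 187 reactions of this class, a barrier's move has a median size of 0.2 kcal/mol, a gap's move one of 0.2 kcal/mol, and eight of ten gaps move by no more than 0.4 kcal/mol; taken over the 133 pairs whose gap is called at M06-2X/def2-TZVP: the same order at ωB97M-V/def2-TZVP in 129, the other order in none, too close to call in 4; the class's count takes in this pair too.

Should a further pair of this class come up, take the gap at M06-2X/def2-TZVP as the estimate of the gap at ωB97M-V/def2-TZVP, usually to within 0.4 kcal/mol; the barriers themselves move no further in this class: 0.2 kcal/mol in the median against 0.2 kcal/mol; the 0.4 kcal/mol comes from the spread of the gaps' moves and says nothing of the error of either level.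

For this pair the gap's move is 0.2 kcal/mol: within the 0.4 kcal/mol that covers eight cases of ten; the pair's order holds: the cyanomethyl member has the lower barrier at M06-2X/def2-TZVP and at ωB97M-V/def2-TZVP.

How often such an estimate holds was counted on some computed cases of the class; for further cases it may hold less often.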